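For the step `O=[C:9]=[CH2:8].CC([Si](C)(C)C)=[C:4]=[O:1]>>C/C([Si](C)(C)C)=[C:4]1\[CH2:8][C:9](=O)[O:1]1`, how high is the barrier, and how far does that number differ from level to level on one set of structures?

Two bonds have to form, C8-C4 and C9-O1, and none has to break outright. C8-C9 drops to a single bond, and C4-O1 drops to a single bond. C8 is the methylene end of the unsubstituted ketene, and C9 is its carbonyl carbon, which keeps its outer oxygen. C4 and O1 are the carbonyl carbon and oxygen of the substituted ketene, whose remaining carbon bears the methyl and trimethylsilyl groups and stays double-bonded to C4 in the product. The drawn product has a four-membered ring of O1, C4, C8 and C9.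

The step drawn here, read from left to right, is a [2+2] cycloaddition of two ketenes to a 4-alkylidene beta-lactone (the diketene type).

The saddle point and the minima on both sides were optimised at B3LYP-D3(BJ)/def2-SVP, and every other level is a single point on those structures. How high is the barrier on these structures, what is the reaction energy, and what do the other levels give for each?

The level is B3LYP-D3(BJ)/def2-SVP in the gas phase and the energies are given in electronic energy, unless something else is named; a barrier is counted from the separated molecules. The climb from the two ketenes comes out as a 24.9 kcal/mol barrier in electronic energy above the separated molecules at B3LYP-D3(BJ)/def2-SVP in the gas phase. With it goes a reaction energy in electronic energy between the separate, relaxed molecules of the two sides at B3LYP-D3(BJ)/def2-SVP in the gas phase that comes to -23.6 kcal/mol.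

Take B3LYP-D3(BJ)/6-31G(d) next, which changes the basis set alone. Here the calculation has a 23.4 kcal/mol barrier in electronic energy above the separated molecules at B3LYP-D3(BJ)/6-31G(d)//B3LYP-D3(BJ)/def2-SVP in the gas phase. Alongside stands a reaction energy in electronic energy between the separate, relaxed molecules of the two sides at B3LYP-D3(BJ)/6-31G(d)//B3LYP-D3(BJ)/def2-SVP in the gas phase that comes to -25.5 kcal/mol. In electronic energy in the gas phase, the change from B3LYP-D3(BJ)/def2-SVP to B3LYP-D3(BJ)/6-31G(d)//B3LYP-D3(BJ)/def2-SVP lowers the barrier, counted from the separated molecules, by 1.5 kcal/mol.

Now the basis set stays and the method changes, with M06-2X/6-31G(d). The step now has a 25.1 kcal/mol barrier in electronic energy above the separated molecules at M06-2X/6-31G(d)//B3LYP-D3(BJ)/def2-SVP in the gas phase. With it goes a reaction energy in electronic energy between the separate, relaxed molecules of the two sides at M06-2X/6-31G(d)//B3LYP-D3(BJ)/def2-SVP in the gas phase that comes to -29.0 kcal/mol. In electronic energy in the gas phase, the change from B3LYP-D3(BJ)/def2-SVP to M06-2X/6-31G(d)//B3LYP-D3(BJ)/def2-SVP moves the barrier, counted from the separated molecules, by 0.2 kcal/mol, which counts as about the same.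

A third method returns to the basis set of the geometry's own level. What does the step cost here? The answer is a 22.1 kcal/mol barrier in electronic energy above the separated molecules at PBE0-D3(BJ)/def2-SVP//B3LYP-D3(BJ)/def2-SVP in the gas phase. Alongside stands a reaction energy in electronic energy between the separate, relaxed molecules of the two sides at PBE0-D3(BJ)/def2-SVP//B3LYP-D3(BJ)/def2-SVP in the gas phase that comes to -30.9 kcal/mol. In electronic energy in the gas phase, the change from B3LYP-D3(BJ)/def2-SVP to PBE0-D3(BJ)/def2-SVP//B3LYP-D3(BJ)/def2-SVP lowers the barrier, counted from the separated molecules, by 2.8 kcal/mol.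

With that method held, the basis set changes alone once more. The step then has a 23.8 kcal/mol barrier in electronic energy above the separated molecules at PBE0-D3(BJ)/def2-TZVP//B3LYP-D3(BJ)/def2-SVP in the gas phase. With it goes a reaction energy in electronic energy between the separate, relaxed molecules of the two sides at PBE0-D3(BJ)/def2-TZVP//B3LYP-D3(BJ)/def2-SVP in the gas phase that comes to -25.4 kcal/mol. In electronic energy in the gas phase, the change from B3LYP-D3(BJ)/def2-SVP to PBE0-D3(BJ)/def2-TZVP//B3LYP-D3(BJ)/def2-SVP lowers the barrier, counted from the separated molecules, by 1.1 kcal/mol.

Last comes a fourth method, which keeps the basis set of the previous level. The calculation arrives at a 26.9 kcal/mol barrier in electronic energy above the separated molecules at ωB97M-V/def2-TZVP//B3LYP-D3(BJ)/def2-SVP in the gas phase. Alongside stands a reaction energy in electronic energy between the separate, relaxed molecules of the two sides at ωB97M-V/def2-TZVP//B3LYP-D3(BJ)/def2-SVP in the gas phase that comes to -22.9 kcal/mol. In electronic energy in the gas phase, the change from B3LYP-D3(BJ)/def2-SVP to ωB97M-V/def2-TZVP//B3LYP-D3(BJ)/def2-SVP raises the barrier, counted from the separated molecules, by 2.0 kcal/mol.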